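You asked: when people quote "the barrier" for this step, which number do they mean, and how many numbers are there to choose from?

Start with the drawing: `CC(C)(C)[C:9]1=[CH:6][C@H:4]2[O:5][C:1](=O)[C@:7]1(F)[CH:8]=[CH:10]2>>O=[C:1]=[O:5].CC(C)(C)[c:9]1[c:7](F)[cH:8][cH:10][cH:4][cH:6]1`. C7 carries the fluorine and is joined to the carbonyl carbon C1, and its neighbour C9 carries the tert-butyl group. C4 carries one hydrogen and the ring oxygen O5, and O5 is bonded to C1. The carbon ring has six members. C7-C1 and C4-O5 break, which frees carbon dioxide and leaves a benzene ring with the fluorine and the tert-butyl group on adjacent carbons.

As drawn, from left to right, this step is a retro-Diels-Alder loss of carbon dioxide from the bicyclic adduct of a 2-pyrone and an alkyne.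

From these structures the forecaster reasoned that both bonds would weaken at once in one thermally allowed process. It expected no open-shell intermediate to be needed. The forecaster expected the carbon-oxygen bond at C4 to stretch readily. The forecaster thought that the fluorine on C7 would ease the stretching of the carbon-carbon bond to C1. It reasoned that the new benzene ring and the departure of so stable a small molecule would make the step release energy.

Now we need a convention. Barriers are counted from the reactant at its lowest located minimum; unless something else is named they are given in electronic energy, in the gas phase, at ωB97M-V/def2-TZVP//B3LYP-D3(BJ)/def2-SVP. On that convention, the calculation finds a 17.8 kcal/mol barrier in electronic energy above the reactant at its lowest located minimum at ωB97M-V/def2-TZVP//B3LYP-D3(BJ)/def2-SVP in the gas phase. For the height of the climb, the blind forecast of 28.0 kcal/mol for the barrier in electronic energy above the reactant at its lowest located minimum at ωB97M-V/def2-TZVP//B3LYP-D3(BJ)/def2-SVP in the gas phase lies 10.2 kcal/mol over the calculated value.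

Let us go through the kinds of energy in turn, beginning from that bare electronic value. Zero-point energy brings a 16.3 kcal/mol barrier in electronic energy with zero-point energy above the reactant at its lowest located minimum at ωB97M-V/def2-TZVP//B3LYP-D3(BJ)/def2-SVP in the gas phase. Enthalpy comes next, with a 16.4 kcal/mol barrier in enthalpy above the reactant at its lowest located minimum at ωB97M-V/def2-TZVP//B3LYP-D3(BJ)/def2-SVP in the gas phase. Free energy then enters as a 16.2 kcal/mol barrier in free energy (harmonic, 1 atm) above the reactant at its lowest located minimum at ωB97M-V/def2-TZVP//B3LYP-D3(BJ)/def2-SVP in the gas phase. Treating the low modes separately gives a 16.2 kcal/mol barrier in free energy (low modes after Grimme, 1 atm) above the reactant at its lowest located minimum at ωB97M-V/def2-TZVP//B3LYP-D3(BJ)/def2-SVP in the gas phase.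

The standard state names the reference pressure or concentration at which each species is taken to stand when its free energy is quoted, and for dissolved species that reference is a fixed concentration. Referred to that concentration, the harmonic treatment gives a 16.2 kcal/mol barrier in free energy (harmonic, 1 M) above the reactant at its lowest located minimum at ωB97M-V/def2-TZVP//B3LYP-D3(BJ)/def2-SVP in the gas phase. The separate treatment of low modes then gives a 16.2 kcal/mol barrier in free energy (low modes after Grimme, 1 M) above the reactant at its lowest located minimum at ωB97M-V/def2-TZVP//B3LYP-D3(BJ)/def2-SVP in the gas phase.

The count can also begin elsewhere, since the minimum at the reactant end of the path is a starting point of its own. From there the calculation has a 17.9 kcal/mol barrier in electronic energy above the minimum at the reactant end of the path at ωB97M-V/def2-TZVP//B3LYP-D3(BJ)/def2-SVP in the gas phase.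

Last, where does the step lead? The geometry level yields a reaction energy of -53.3 kcal/mol in electronic energy between the minima at the two ends of the path at B3LYP-D3(BJ)/def2-SVP in the gas phase. The path ends at a reaction energy of -47.9 kcal/mol in electronic energy between the minima at the two ends of the path at ωB97M-V/def2-TZVP//B3LYP-D3(BJ)/def2-SVP in the gas phase. The products stand at a reaction energy of -44.6 kcal/mol in electronic energy between the separate, relaxed molecules of the two sides at ωB97M-V/def2-TZVP//B3LYP-D3(BJ)/def2-SVP in the gas phase. The blind forecast of -42.0 kcal/mol for the reaction energy in electronic energy between the separate, relaxed molecules of the two sides at ωB97M-V/def2-TZVP//B3LYP-D3(BJ)/def2-SVP in the gas phase lies 2.6 kcal/mol over the calculated value.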